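`O=[C:3]1[CH2:2][C:1](c2ccc(F)cc2)=[C:7](C(F)(F)F)[CH2:4][O:8]1>>O=[C:3]=[O:8].Fc1ccc([C:1](=[CH2:2])[C:7](C(F)(F)F)=[CH2:4])cc1`

`N#CC[C:1]1=[C:7](C(F)(F)F)[CH2:4][O:8][C:3](=O)[CH2:2]1>>N#CC[C:1]([C:7](C(F)(F)F)=[CH2:4])=[CH2:2].O=[C:3]=[O:8]`

The pair shown is made of two reactions of a single class: from left to right as drawn, a retro-hetero-Diels-Alder loss of carbon dioxide from a 3,6-dihydro-2-pyranone to a diene each time.

The single change between the two structures is the group on C1: the 4-fluorophenyl member has a 4-fluorophenyl ring there, the cyanomethyl member a cyanomethyl group. On the left-hand side of each reaction stands one molecule, a six-membered ring with one oxygen among its ring atoms. On the right-hand side stand two molecules, carbon dioxide and an open-chain diene. The carbon dioxide is made up of C3, its carbonyl oxygen and O8. The diene holds C2, C1, C7 and C4 as a chain of four carbons. In both members C2-C3 breaks and C4-O8 breaks, and the ring is gone. No bond is drawn on the right between atoms that are unbonded on the left. In the same drawing C2-C1 rises to a double bond, C7-C4 rises to a double bond and O8-C3 rises to a double bond, while C1-C7 drops to a single bond. The changed group sits directly on C1, an atom whose bonds change: a ring atom on the left, an inner carbon of the diene on the right. C1 stands next to C2, an end of the broken C2-C3 bond. In the 4-fluorophenyl member a benzene ring carbon is attached to C1, and the fluorine stands three ring bonds from that carbon. In the cyanomethyl member a methylene carbon is attached to C1, and the cyano group stands on that methylene.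

Only the level changes; the reaction energies stay electronic and in the gas phase; lower means further towards the negative; at 1.0 kcal/mol or less apart, two reaction energies are too close to call; for both members the reaction energy is taken between the separate, relaxed molecules of the two sides, right-hand side less left-hand side; structures are not part of the comparison: reactants and products are those optimised at B3LYP-D3(BJ)/def2-SVP for both levels.

Taken at B3LYP-D3(BJ)/def2-SVP, the reaction energy is 3.2 kcal/mol in the 4-fluorophenyl member's case and 2.0 kcal/mol in the cyanomethyl member's: the cyanomethyl member is lower in reaction energy by 1.2 kcal/mol.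

The 4-fluorophenyl member has a reaction energy of 1.2 kcal/mol at ωB97M-V/def2-TZVP, the cyanomethyl member one of 0.3 kcal/mol; neither is named as the lower, since 0.9 kcal/mol is too close to call.

The difference, the cyanomethyl member's reaction energy less the 4-fluorophenyl member's, is what a formal exchange would cost or give: the cyanomethyl member's reaction forwards together with the 4-fluorophenyl member's backwards.

From B3LYP-D3(BJ)/def2-SVP to ωB97M-V/def2-TZVP, -2.0 kcal/mol is the shift of the 4-fluorophenyl member's reaction energy and -1.7 kcal/mol that of the cyanomethyl member's: the difference goes from -1.2 kcal/mol to -0.9 kcal/mol, a change of 0.3 kcal/mol.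

The count for this class covers 387 pairs built from 306 reactions: one reaction energy shifts by 1.3 kcal/mol and a pair's difference by 0.4 kcal/mol (median sizes); in eight pairs out of ten the difference changes by 1.2 kcal/mol at most; of 285 pairs with a lower member at B3LYP-D3(BJ)/def2-SVP, that member is still the lower at ωB97M-V/def2-TZVP in 254, the other one in none, and the call is too close in 31; this pair was itself counted.

On a further pair from this class, the difference at B3LYP-D3(BJ)/def2-SVP is kept as the estimate at ωB97M-V/def2-TZVP, with 1.2 kcal/mol either way covering eight cases out of ten; in 254 of the 285 ranked pairs the lower member stays the same; one reaction energy alone shifts by 1.3 kcal/mol in the median, at least double the 0.4 kcal/mol of a difference; whether either level is right in itself, these counts do not say.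

This pair's own difference changes by 0.3 kcal/mol between the two settings, within the rule's 1.2 kcal/mol; the cyanomethyl member lies lower at B3LYP-D3(BJ)/def2-SVP, while at ωB97M-V/def2-TZVP no lower member can be named.

How often such an estimate holds was counted on some computed cases of the class; for further cases it may hold less often.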